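`C[N:3](O)[C@@:4](C)(O)[C@@H:2](C)[OH:9]`

Hydroxyl and methyl groups sit on the reacting atoms C2, N3 and C4 of the step `C[N:3](O)[C@@:4](C)(O)[C@@H:2](C)[OH:9]>>C[N:3](O)[C@@H:2](C)[C:4](C)(O)[OH:9]`. In this step, as in every member of its class, a carbon-nitrogen bond forms, a carbon-oxygen bond forms, a carbon-nitrogen bond breaks and a carbon-oxygen bond breaks; the members are steps that start from one molecule, all from two public data sets and recomputed here. Membership goes by the changing bonds and by which of them share an atom, not by what else the molecule bears; the largest member has 9 non-hydrogen atoms. In the reactant the carbons C2 and C4 are bonded to each other. C4 carries no hydrogen: its four neighbours are C2, N3, a methyl carbon and the oxygen of a hydroxyl group. C2 carries one hydrogen, a methyl group and the hydroxyl group whose oxygen is O9. N3 has three single bonds, to C4, to a methyl group and to the oxygen of a further hydroxyl group. Neither molecule as drawn holds a ring or a formal charge. The step exchanges the two heteroatoms N3 and O9 between the carbons: C4-N3 breaks and C2-O9 breaks, and in the same step C2-N3 forms and C4-O9 forms. In the product the new C2-N3 bond gives C2 its nitrogen neighbour beside the hydrogen and methyl group, and the new C4-O9 bond gives C4 two hydroxyl groups beside its methyl group. The stereo mark on C4 in the reactant is absent from the product. The ring of the reacting atoms at the saddle point has four atoms: C2, N3, C4 and O9. The two barriers told here count from the minimum at the reactant end of the path; in this class one molecule passes through the saddle point; all at B3LYP-D3(BJ)/def2-SVP, geometries and harmonic frequencies too, as an ideal gas at 298.15 K and 1 atm. To the electronic barrier are added the changes in zero-point energy and thermal enthalpy and the entropy term, which is minus the temperature times the change in entropy. This step's barrier is 79.8 kcal/mol in electronic energy and 76.0 kcal/mol in free energy: a correction of -3.8 kcal/mol. -0.1 kcal/mol is the entropy term by itself: translation and nearly all rotation of the single molecule carry through to the saddle point unchanged. -4.1 kcal/mol is the median correction over 104 of the class's steps, and -5.5 kcal/mol to -2.4 kcal/mol holds four in five of them; the step told here lies inside that range. With only the electronic barrier of a further step in hand: take off 4.1 kcal/mol, keep 1.7 kcal/mol as margin; at least four of five counted steps lay inside. What the median correction gives here, 75.7 kcal/mol, misses the computed 76.0 kcal/mol by 0.3 kcal/mol: inside the margin.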